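Which bonds change in the step `CC(C)OC[C:1]#[CH:4].C[S:7][OH:6]>>CC(C)OC[C:1](=[CH2:4])[S@@:7](C)=[O:6]`, and how does that step stand within its class?

C4-H6 and C1-S7 have to be made, and O6-H6 has to be broken. As drawn, from left to right, this step is a syn addition of a sulfenic acid to an alkyne over five centres, giving the vinyl sulfoxide.

On the left stands `[CH:4]#[C:1]COC(C)C`, an isopropyl ether whose oxygen is joined through a methylene group to C1, the inner carbon of a terminal alkyne; C4 is the outer carbon and bears one hydrogen. Its partner is `C[S:7][OH:6]`, methanesulfenic acid, in which S7 carries a methyl group and O6, and O6 carries H6. On the right stands one molecule, `[CH2:4]=[C:1](COC(C)C)[S@@:7](C)=[O:6]`. C4 is now a terminal methylene carbon, with the former H6 beside its original hydrogen. C1 carries three groups: C4, the methylene group of the ether and S7. C4-C1, triple in the alkyne, is drawn double in the product. O6 carries no hydrogen in the product and is bound to S7 alone. The sulfur-oxygen bond, drawn single in the acid, is drawn double in the sulfoxide. S7 is drawn with a defined configuration, with C1, O6 and a methyl group as its substituents.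

The energies are electronic, in the gas phase; each reaction energy is taken between the separate, relaxed molecules of the two sides; both levels are run on one set of geometries, from B3LYP-D3(BJ)/def2-SVP. This step's reaction energy reads -30.2 kcal/mol at B3LYP-D3(BJ)/def2-SVP and -33.7 kcal/mol at ωB97M-V/def2-TZVP: the reaction energy shifts by -3.5 kcal/mol. Among the 289 steps counted for this class, the same change of level shifts the reaction energy by -4.4 kcal/mol in the median, by -5.1 kcal/mol to -2.8 kcal/mol in eight of ten; among those counted, this step lies inside that span. As to a further step of the class, the estimate of the reaction energy at ωB97M-V/def2-TZVP is the value at B3LYP-D3(BJ)/def2-SVP less 4.4 kcal/mol, with a margin of 1.6 kcal/mol, as far as that span reaches from the median; it is the shift's spread that the margin measures: how near either level comes to the true value is another matter. Worked on this step, -30.2 kcal/mol less 4.4 kcal/mol makes -34.6 kcal/mol, against -33.7 kcal/mol at ωB97M-V/def2-TZVP, 0.9 kcal/mol away, inside the margin.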